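The 4-(trifluoromethyl)phenyl member is drawn as `O=[C:6]1[CH2:4][CH:1]=[CH:9][C@H:2](c2ccc(C(F)(F)F)cc2)[O:5]1>>O=[C:6]=[O:5].FC(F)(F)c1ccc(/[CH:2]=[CH:9]\[CH:1]=[CH2:4])cc1`, and the cyclobutyl member as `O=[C:6]1[CH2:4][CH:1]=[CH:9][C@H:2](C2CCC2)[O:5]1>>O=[C:6]=[O:5].C1CC(/[CH:2]=[CH:9]\[CH:1]=[CH2:4])C1`. Each of the two reactions drawn here, read from left to right, is a retro-hetero-Diels-Alder loss of carbon dioxide from a 3,6-dihydro-2-pyranone to a diene.

Both reactants share one core: a six-membered cyclic ester whose ring holds five carbons and one oxygen, with a carbonyl oxygen outside the ring and one ring double bond. In each member the ring runs from the carbonyl carbon C6 through the methylene carbon C4 to the alkene carbons C1 and C9, then on to the stereocentre C2 and the ring oxygen O5, which closes back onto C6. Two bonds break in the same step, C4-C6 and C2-O5, and no bond forms between atoms that were apart. Along the ring, C4-C1 rises to a double bond, C9-C2 rises to a double bond, O5-C6 rises to a double bond, and C1-C9 drops to a single bond. One group differs between the members, and it stands directly on C2, one end of the breaking C2-O5 bond. The 4-(trifluoromethyl)phenyl member carries there a benzene ring with a trifluoromethyl group para to the attachment; the cyclobutyl member carries a four-membered carbon ring joined through one of its carbons. C6 and O5 depart with the carbonyl oxygen as carbon dioxide. The other product is a diene, the chain C4, C1, C9, C2, with the varied group on its end carbon C2.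

Every barrier below is computed at B3LYP-D3(BJ)/def2-SVP in the gas phase; one set of geometries, from B3LYP-D3(BJ)/def2-SVP, serves both kinds of energy, and the harmonic frequencies come from there too; either member's barrier starts from the reactant at its lowest located minimum; which barrier is the lower is said only for gaps over 1.0 kcal/mol; the free energies are for 298.15 K, each molecule taken as an ideal gas at 1 atm. In electronic energy the calculation gives 38.0 kcal/mol for the 4-(trifluoromethyl)phenyl member and 41.7 kcal/mol for the cyclobutyl member, a gap of 3.7 kcal/mol with the 4-(trifluoromethyl)phenyl member as the lower. The 4-(trifluoromethyl)phenyl member comes to a barrier of 38.0 kcal/mol in free energy, the cyclobutyl member to one of 39.7 kcal/mol; the gap is 1.7 kcal/mol, and the lower barrier is the 4-(trifluoromethyl)phenyl member's. Between electronic energy and free energy the two barriers move by 0.0 kcal/mol (the 4-(trifluoromethyl)phenyl member) and -2.0 kcal/mol (the cyclobutyl member); the cyclobutyl member's barrier less the 4-(trifluoromethyl)phenyl member's makes a gap of +3.7 kcal/mol before the change and of +1.7 kcal/mol after, a move of 2.0 kcal/mol. Across 387 counted pairs of 306 reactions in this class, a single barrier moves by a median of 2.1 kcal/mol, the gap of a pair by a median of 0.5 kcal/mol, signs left aside; eight of ten gaps stay within 1.1 kcal/mol; of the 267 pairs whose gap is called in electronic energy, the order in free energy is the same in 242, the reverse in 1 and too close to call in 24; the count takes in this pair too. When a further pair of the class is taken up, the gap in free energy is estimated as the gap in electronic energy, plus or minus 1.1 kcal/mol in eight cases of ten; a barrier by itself moves by 2.1 kcal/mol in the median, at least twice as far as a gap (0.5 kcal/mol); none of these numbers says how accurate the harmonic treatment is. Here the gap moves by 2.0 kcal/mol, which is beyond the allowance of 1.1 kcal/mol; the 4-(trifluoromethyl)phenyl member has the lower barrier in electronic energy and in free energy alike: the order holds.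

How often such an estimate holds was counted on some computed cases of the class; for further cases it may hold less often.

Outside that comparison, on the same geometries, the more reliable ωB97M-V/def2-TZVP gives electronic barriers of 45.9 kcal/mol for the 4-(trifluoromethyl)phenyl member and 48.3 kcal/mol for the cyclobutyl member. In free energy, by the same corrections as above, they become 45.9 kcal/mol for the 4-(trifluoromethyl)phenyl member and 46.3 kcal/mol for the cyclobutyl member, so there the two barriers are too close to rank.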